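The reactant `C[CH:1](N)N[C:6](=O)[C:2](C)(C)[CH3:5]` is an amide. Its carbonyl carbon C6 is bonded on one side to the quaternary carbon C2, which carries two methyl groups and the methyl carbon C5 with the hydrogen H5. On the other side C6 is bonded to the amide nitrogen, and that nitrogen is bonded to C1, which bears a methyl group, an amino group and the hydrogen H1. The products are `[CH2:5]=[C:2](C)C`, `C[C:1]1(N)N[C:6]1=O` and `[H][H]`. Setting the two sides next to each other gives the list of changes. C1-H1 breaks and C5-H5 breaks, and the two hydrogens are joined as H1-H5 forms. C2-C6 breaks, which separates the four-carbon fragment from the carbonyl group, and C2-C5 rises to a double bond in the alkene. C1-C6 forms, so a three-membered ring of C1, the amide nitrogen and C6 closes. The six reacting atoms C1, H1, H5, C5, C2 and C6 make up a ring at the transition state.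

From the structures alone the forecaster expected a very costly step. It reasoned that two carbon-hydrogen bonds would have to be given up while the hydrogens are pushed toward each other, and that neither hydrogen should be acidic or hydridic. The forecaster judged that the carbon-carbon bond to be cleaved would have no activation, and that closing a three-membered lactam should relieve nothing. It thought that the conjugation of the amide would also be disturbed at the transition state. On the geometry, the forecaster expected ring closure to be little developed, with the two carbons well apart. It reasoned that the dihydrogen bond should form strongly and pull both hydrogens off their carbons, so that the bond from the methyl carbon to its hydrogen would be markedly stretched. The forecaster concluded that hydrogen loss would be further along than ring closure.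

How long are the five bonds at the saddle point? The calculation gives 0.84 Å for H1-H5 and 1.78 Å for C1-C6 and 1.78 Å for C1-H1 and 2.05 Å for C2-C6 and 1.65 Å for C5-H5 at the transition state. On the closing ring bond: the forecast of 2.05 Å for C1-C6 came out 0.27 Å too long. On the bond from the methyl carbon to its hydrogen: the forecast of 1.45 Å for C5-H5 came out 0.20 Å too short.

Lengths of different kinds of bond are hard to set against each other, and bond orders serve for that; by bond order is meant the Wiberg bond order in the IAO basis, by charge the IAO charge, at B3LYP-D3(BJ)/def2-SVP on the data set's geometries. On the two carbon-hydrogen bonds the calculation finds that C1-H1 has made 81% of its change in bond order at the transition state, and C5-H5 has made 72% of its change in bond order. For the bond between the two hydrogens, H1-H5 has made 67% of its change in bond order. On the carbon skeleton, C1-C6 has made 56% of its change in bond order, and C2-C6 has made 53% of its change in bond order. On these two changing bonds: the blind forecast that C5-H5 would be further along than C1-C6 at the transition state holds: at the transition state, C1-C6 is less advanced than C5-H5. The same question can be asked of the other pairs of a carbon-hydrogen and a carbon-carbon bond: at the transition state, C1-C6 is less advanced than C1-H1, and at the transition state, C2-C6 is less advanced than C5-H5. The nascent alkene shows a bond order of 1.39 for C2-C5 at the transition state. Over all five bonds, the several forming and breaking bonds have made 66% of their change in bond order on average, and the saddle point is late. The spread among them is expressed by a synchronicity of 0.91 at the transition state.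

Do the hydrogens carry charge where they meet? The calculation gives a charge of 0.04 e on H1 at the transition state and a charge of 0.00 e on H5.

What remains is the height of the saddle point. For the energies, what follows is electronic energy at B3LYP-D3/TZVP in the gas phase wherever nothing else is named, with each barrier counted from the reactant as the data set optimised it on its own. The saddle point and the energies, at B3LYP-D3/TZVP, come from the RGD1 data set, which assigned the saddle point to this reaction with a trained classifier and reports no path followed from it at a DFT level; ours, on the data set's geometries, are the bond orders and charges, at B3LYP-D3(BJ)/def2-SVP. The calculation gives a 139.8 kcal/mol barrier in electronic energy at B3LYP-D3/TZVP in the gas phase (above the reactant as the data set optimised it on its own). On that height: the blind forecast of 108.0 kcal/mol for the barrier in electronic energy at B3LYP-D3/TZVP in the gas phase (above the reactant as the data set optimised it on its own) came out 31.8 kcal/mol too low. The two sides are separated by an 82.6 kcal/mol reaction energy in electronic energy at B3LYP-D3/TZVP in the gas phase (between the molecules of the two sides, each as the data set optimised it on its own). For the back reaction of the three products the calculation gives a reverse barrier in electronic energy at B3LYP-D3/TZVP in the gas phase (above the separate products, each as the data set optimised it on its own) that comes to 57.2 kcal/mol.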